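How high is the barrier of the step `CC(=O)[C:4]1=[CH:2][C@H:10]2[CH2:5][CH2:3][C@@H:9]1[C:1](C#N)=[C:7]2C#N>>CC(=O)[c:4]1[cH:2][cH:10][c:7](C#N)[c:1](C#N)[cH:9]1.[CH2:5]=[CH2:3]`, and on what does the quoted number depend?

Two bonds have to break: C10-C5 and C9-C3. The carbons C3 and C5 leave as the alkene, and C3-C5 rises to a double bond. The reactant holds two double bonds in its ring, C2-C4 and C1-C7. What stays behind is the six-membered ring of C4, C2, C10, C7, C1 and C9, with the acetyl group on C4 and the two cyano groups on C1 and C7. As drawn, from left to right, this step is a retro-Diels-Alder loss of an alkene from a bicyclooctadiene to an arene.

Four questions are open. How high does the saddle point stand above the reactant? From which point is that height counted? How far does the number move when the level of theory changes? And how far does it move when a continuum medium surrounds the molecule?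

Throughout, energies are given in electronic energy at ωB97M-V/def2-TZVP//B3LYP-D3(BJ)/def2-SVP in the gas phase, unless something else is named, and a barrier is counted from the reactant at its lowest located minimum. For this step the calculation gives a 36.8 kcal/mol barrier in electronic energy above the reactant at its lowest located minimum at ωB97M-V/def2-TZVP//B3LYP-D3(BJ)/def2-SVP in the gas phase.

One molecule stands on the left of the arrow, and the path has a minimum of its own at that end. Counted from there, the saddle point has a 36.8 kcal/mol barrier in electronic energy above the minimum at the reactant end of the path at ωB97M-V/def2-TZVP//B3LYP-D3(BJ)/def2-SVP in the gas phase.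

Now the level of theory, with the structures held fixed. On the geometries optimised at B3LYP-D3(BJ)/def2-SVP, the saddle point's and those of the minima on both sides, the barrier in electronic energy above the reactant at its lowest located minimum in the gas phase comes to 30.9 kcal/mol at B3LYP-D3(BJ)/def2-SVP, 34.2 kcal/mol at M06-2X/6-311+G(d,p), 37.4 kcal/mol at PBE0-D3(BJ)/def2-SVP, 35.1 kcal/mol at PBE0-D3(BJ)/def2-TZVP and 36.8 kcal/mol at ωB97M-V/def2-TZVP. How does each of these compare with the level that produced the geometries? Going from B3LYP-D3(BJ)/def2-SVP to M06-2X/6-311+G(d,p)//B3LYP-D3(BJ)/def2-SVP, in electronic energy in the gas phase, raises the barrier, counted from the reactant at its lowest located minimum, by 3.3 kcal/mol. In the next comparison, going from B3LYP-D3(BJ)/def2-SVP to PBE0-D3(BJ)/def2-SVP//B3LYP-D3(BJ)/def2-SVP, in electronic energy in the gas phase, raises the barrier, counted from the reactant at its lowest located minimum, by 6.5 kcal/mol. With the remaining one, going from B3LYP-D3(BJ)/def2-SVP to PBE0-D3(BJ)/def2-TZVP//B3LYP-D3(BJ)/def2-SVP, in electronic energy in the gas phase, raises the barrier, counted from the reactant at its lowest located minimum, by 4.2 kcal/mol.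

Four continuum settings come last. For the polar medium, going from the gas phase to a conductor-like polarizable continuum model of acetonitrile at B3LYP-D3(BJ)/def2-SVP, in electronic energy, moves the barrier, counted from the reactant at its lowest located minimum, by 0.7 kcal/mol, which counts as about the same. With the second model of it, going from the gas phase to the SMD (solvation model based on density) continuum model of acetonitrile at B3LYP-D3(BJ)/def2-SVP, in electronic energy, moves the barrier, counted from the reactant at its lowest located minimum, by 0.0 kcal/mol, which counts as about the same. Turning to the other medium, going from the gas phase to a conductor-like polarizable continuum model of toluene at B3LYP-D3(BJ)/def2-SVP, in electronic energy, moves the barrier, counted from the reactant at its lowest located minimum, by 0.4 kcal/mol, which counts as about the same. Its second model completes the set: going from the gas phase to the SMD (solvation model based on density) continuum model of toluene at B3LYP-D3(BJ)/def2-SVP, in electronic energy, moves the barrier, counted from the reactant at its lowest located minimum, by 0.5 kcal/mol, which counts as about the same.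

Where does the step lead? The step has a reaction energy of 5.6 kcal/mol in electronic energy between the minima at the two ends of the path at ωB97M-V/def2-TZVP//B3LYP-D3(BJ)/def2-SVP in the gas phase. It also has a reaction energy of 2.1 kcal/mol in electronic energy between the minima at the two ends of the path at B3LYP-D3(BJ)/def2-SVP in the gas phase.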